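Both paths start from the same pair of molecules, the diene `CC/[CH:2]=[CH:8]/[C:9](C)=[CH2:3]` and the alkyne `N#C[C:1]#[CH:6]`, and both end in a six-membered ring that holds two double bonds. Read the diene along its chain: C3 is the methylene end, C9 carries the methyl group, C8 carries one hydrogen, and C2 carries the ethyl group. The alkyne offers two carbons: C1 carries the cyano group and C6 carries a hydrogen. Whatever the pairing, C3 and C2 each take one new bond to an alkyne carbon. Count the ring atoms in either product: C2, C8, C9, C3 and the two alkyne carbons make six. In the product, C9-C8 rises to a double bond, and C3-C9 and C8-C2 each drop to a single bond. The triple bond between C6 and C1 is drawn as a double bond in the product. The cyano, methyl and ethyl groups stay as they are. On both paths the reacting atoms form a ring of six atoms at the transition state.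

The fork lies in the pairing. Path 1 runs as `CC/[CH:2]=[CH:8]/[C:9](C)=[CH2:3].N#C[C:1]#[CH:6]>>CC[C@H:2]1[CH:8]=[C:9](C)[CH2:3][CH:6]=[C:1]1C#N`. Here C3-C6 forms and C2-C1 forms, giving `CC[C@H]1C=C(C)CC=C1C#N`, with the cyano-bearing carbon bonded directly to the ethyl-bearing carbon. Path 2 runs as `CC/[CH:2]=[CH:8]/[C:9](C)=[CH2:3].N#C[C:1]#[CH:6]>>CC[C@@H:2]1[CH:8]=[C:9](C)[CH2:3][C:1](C#N)=[CH:6]1`. Here C3-C1 forms and C2-C6 forms, giving `CC[C@@H:2]1[CH:8]=[C:9](C)[CH2:3][C:1](C#N)=[CH:6]1`, with the cyano-bearing carbon bonded to the ring methylene C3, and C6 standing between it and the ethyl-bearing carbon. The two products are isomers: same ring, same three groups, a different place for the cyano group.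

Anyone holding these drawings has three things to ask. How far has each new bond come at each transition state? How high is each barrier? And what, if anything, sets the two transition states apart beyond the pairing itself?

One convention for what comes: bond orders are Wiberg bond orders in the IAO basis and charges are IAO charges, at B3LYP-D3(BJ)/def2-SVP.

Take path 1 and measure the two gaps that the ring has to close. The saddle point shows C3-C6 at 2.01 Å and C2-C1 at 2.80 Å at the transition state of path 1. Which of the two has come further? At the transition state of path 1, C2-C1 is less advanced than C3-C6.

Now path 2, where the alkyne carbons on the two diene ends are swapped. C3-C1 at the transition state of path 2, 2.45 Å, is longer than C2-C6, 2.15 Å.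

Where do the two transition states stand on the way from the separate molecules to the ring? The transition state is early in both paths.

Next comes the height of the two passes. Unless something else is named, an energy here is an electronic energy at ωB97M-V/def2-TZVP on geometries from B3LYP-D3(BJ)/def2-SVP in the gas phase, and a barrier is counted from the separated molecules. How high does each path go? In the calculation, from path 1 to path 2 the barrier in electronic energy above the separated molecules at ωB97M-V/def2-TZVP//B3LYP-D3(BJ)/def2-SVP in the gas phase goes up by 1.1 kcal/mol, from 18.3 kcal/mol to 19.4 kcal/mol. Path 1 is favoured over path 2, of the paths computed.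

What sets the two apart? Start with the finished rings: do the two products differ in energy? The reaction energy in electronic energy between the separate, relaxed molecules of the two sides at ωB97M-V/def2-TZVP//B3LYP-D3(BJ)/def2-SVP in the gas phase on path 1, -68.7 kcal/mol, and that on path 2, -68.1 kcal/mol, are about the same.

Next, charge, taken atom by atom. C3, the methylene end, reacts on both paths, and it meets a different alkyne carbon on each. What does it carry at the two transition states? The charge on C3 at the transition state of path 1, -0.26 e, and that at the transition state of path 2, -0.26 e, are about the same. The other three reacting carbons carry -0.07 e on C2 at the transition state of path 1, -0.13 e on C6 and -0.11 e on C1. Swapping the pairing gives -0.09 e on C2 at the transition state of path 2, -0.09 e on C1 and -0.15 e on C6.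

One more question, for anyone wary of leaning on a single method: what do the barriers look like with the method behind the geometries? The barrier in electronic energy above the separated molecules at B3LYP-D3(BJ)/def2-SVP in the gas phase on path 1, 9.6 kcal/mol, is lower than that on path 2, 13.5 kcal/mol.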